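In `C[c:3]1[n:11][cH:5][cH:8][n:2][n:10]1` the methyl group sits on C3, between N10 and N11, while C8, between C5 and N2, carries a hydrogen. In `N#CC[CH:4]=[CH2:6]` the cyanomethyl group sits on C4, and C6 is a methylene end. The product is `C[C@:3]12[N:11]=[CH:5][C@H:8]([N:2]=[N:10]1)[CH2:6][C@@H:4]2CC#N`.

Two bonds form, C3-C4 and C8-C6, so C3 and C8 become the bridgeheads of a bicyclic skeleton with three bridges of two atoms each: N10 and N2, N11 and C5, C4 and C6. In the product C4-C6 drops to a single bond, while N10-N2 and N11-C5 each rise to a double bond.

The step drawn here, read from left to right, is a Diels-Alder reaction of an azine with an alkene.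

The saddle point of this step and the minima on both sides were optimised at B3LYP-D3(BJ)/def2-SVP, and every other level below is a single point on those geometries. Two questions are open. How high is the barrier at that level, and how far apart do the two sides of the reaction lie? And by how much do these numbers differ from one level to the next?

Unless something else is named, an energy here is an electronic energy at B3LYP-D3(BJ)/def2-SVP in the gas phase, and a barrier is counted from the separated molecules. The climb to the saddle point comes out as a barrier in electronic energy above the separated molecules at B3LYP-D3(BJ)/def2-SVP in the gas phase that comes to 17.6 kcal/mol. Between reactants and product the calculation finds a reaction energy in electronic energy between the separate, relaxed molecules of the two sides at B3LYP-D3(BJ)/def2-SVP in the gas phase that comes to -14.6 kcal/mol.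

Now the basis set changes while the functional stays. What does B3LYP-D3(BJ)/def2-TZVP give on the same structures? For the climb, the same geometries yield a barrier in electronic energy above the separated molecules at B3LYP-D3(BJ)/def2-TZVP//B3LYP-D3(BJ)/def2-SVP in the gas phase that comes to 21.3 kcal/mol. For the two sides of the reaction there is a reaction energy in electronic energy between the separate, relaxed molecules of the two sides at B3LYP-D3(BJ)/def2-TZVP//B3LYP-D3(BJ)/def2-SVP in the gas phase that comes to -9.3 kcal/mol. Going from B3LYP-D3(BJ)/def2-SVP to B3LYP-D3(BJ)/def2-TZVP//B3LYP-D3(BJ)/def2-SVP, in electronic energy in the gas phase, raises the barrier, counted from the separated molecules, by 3.7 kcal/mol.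

What does B3LYP/6-31G(d) give for the same saddle point and the same minima? The climb is a barrier in electronic energy above the separated molecules at B3LYP/6-31G(d)//B3LYP-D3(BJ)/def2-SVP in the gas phase that comes to 26.6 kcal/mol. Reactants and product are separated by a reaction energy in electronic energy between the separate, relaxed molecules of the two sides at B3LYP/6-31G(d)//B3LYP-D3(BJ)/def2-SVP in the gas phase that comes to -6.6 kcal/mol. Going from B3LYP-D3(BJ)/def2-SVP to B3LYP/6-31G(d)//B3LYP-D3(BJ)/def2-SVP, in electronic energy in the gas phase, raises the barrier, counted from the separated molecules, by 9.0 kcal/mol.

The other functional enters with two basis sets. Which values belong to M06-2X/6-31G(d)? On the same geometries the climb comes out as a barrier in electronic energy above the separated molecules at M06-2X/6-31G(d)//B3LYP-D3(BJ)/def2-SVP in the gas phase that comes to 17.1 kcal/mol. Beside it stands a reaction energy in electronic energy between the separate, relaxed molecules of the two sides at M06-2X/6-31G(d)//B3LYP-D3(BJ)/def2-SVP in the gas phase that comes to -21.4 kcal/mol. Going from B3LYP-D3(BJ)/def2-SVP to M06-2X/6-31G(d)//B3LYP-D3(BJ)/def2-SVP, in electronic energy in the gas phase, moves the barrier, counted from the separated molecules, by 0.5 kcal/mol, which counts as about the same.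

One level remains, on the same geometries. Here the climb is a barrier in electronic energy above the separated molecules at M06-2X/6-311+G(d,p)//B3LYP-D3(BJ)/def2-SVP in the gas phase that comes to 18.3 kcal/mol. The two sides of the reaction are separated by a reaction energy in electronic energy between the separate, relaxed molecules of the two sides at M06-2X/6-311+G(d,p)//B3LYP-D3(BJ)/def2-SVP in the gas phase that comes to -18.9 kcal/mol. Going from B3LYP-D3(BJ)/def2-SVP to M06-2X/6-311+G(d,p)//B3LYP-D3(BJ)/def2-SVP, in electronic energy in the gas phase, moves the barrier, counted from the separated molecules, by 0.7 kcal/mol, which counts as about the same.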